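Two bonds have to be made in `Cl[C:3]1=[CH:6]C[CH:9]=[CH:7]1.COC(OC)[CH:4]=[O:1]>>COC(OC)[C@@H:4]1[C@H:9]2C[C@H:6]([C:3](Cl)=[CH:7]2)[O:1]1`: C9-C4 and C6-O1. The ring partner has five ring atoms and carries chlorine on C3; the open-chain partner is an aldehyde with a dimethoxymethyl group on C4. C4-O1 drops to a single bond. C9-C7 drops to a single bond, C3-C6 drops to a single bond, and C7-C3 rises to a double bond. The new bonds close a six-membered ring of C4, C9, C7, C3, C6 and O1 across the old ring. Chlorine stays on C3, now at one end of the new double bond in the bridged product `COC(OC)[C@H]1O[C@@H]2C[C@H]1C=C2Cl`. The saddle point on the path is the endo one, and its reacting atoms form a ring of six atoms.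

The step drawn here, read from left to right, is a hetero-Diels-Alder reaction of a diene with a heterodienophile.

A chemist planning the work needs to know what the word barrier refers to. How high is the climb? From which starting point is it counted? How much of the figure changes with the method used on the same structures? Where does the step end up?

Here the level is ωB97M-V/def2-TZVP//B3LYP-D3(BJ)/def2-SVP in the gas phase, energies are told in electronic energy and a barrier is measured from the separated molecules, save where something else is named. The reaction faces a 14.9 kcal/mol barrier above the separated molecules, in electronic energy at ωB97M-V/def2-TZVP//B3LYP-D3(BJ)/def2-SVP in the gas phase.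

A chemist mixing the two partners starts from separate molecules, but the path itself begins at the minimum of their complex. From that complex, the calculation finds a 20.0 kcal/mol barrier above the complex of the two partners, in electronic energy at ωB97M-V/def2-TZVP//B3LYP-D3(BJ)/def2-SVP in the gas phase. The distance between the two starting points comes next. Counted from the complex of the two partners the barrier in electronic energy at B3LYP-D3(BJ)/def2-SVP in the gas phase is 8.6 kcal/mol higher than counted from the separated molecules. The depth of the complex is no sharp number here: in a double-zeta basis close partners borrow each other's basis functions, and that lowers both the complex and the transition state by a few kcal/mol against the separated molecules.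

Now the method, with the structures held fixed. One set of structures, the saddle point and the minima on both sides as optimised at B3LYP-D3(BJ)/def2-SVP, gives a barrier in electronic energy above the separated molecules in the gas phase of 9.3 kcal/mol at B3LYP-D3(BJ)/def2-SVP, 19.2 kcal/mol at B3LYP/6-31G(d), 11.7 kcal/mol at PBE0-D3(BJ)/def2-TZVP, 12.3 kcal/mol at ωB97X-D/def2-SVP and 14.9 kcal/mol at ωB97M-V/def2-TZVP. Each of these can be set against the first figure in that row, the one from the method that made the geometries. Against that reference, going from B3LYP-D3(BJ)/def2-SVP to B3LYP/6-31G(d)//B3LYP-D3(BJ)/def2-SVP, in electronic energy in the gas phase, raises the barrier, counted from the separated molecules, by 9.9 kcal/mol. Next in the row, going from B3LYP-D3(BJ)/def2-SVP to PBE0-D3(BJ)/def2-TZVP//B3LYP-D3(BJ)/def2-SVP, in electronic energy in the gas phase, raises the barrier, counted from the separated molecules, by 2.4 kcal/mol. And for the third comparison, going from B3LYP-D3(BJ)/def2-SVP to ωB97X-D/def2-SVP//B3LYP-D3(BJ)/def2-SVP, in electronic energy in the gas phase, raises the barrier, counted from the separated molecules, by 3.0 kcal/mol.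

That leaves where the step leads, from complex to product. The path has a reaction energy of -6.8 kcal/mol between the minima at the two ends of the path, in electronic energy at B3LYP-D3(BJ)/def2-SVP in the gas phase. The step has a reaction energy of -10.4 kcal/mol between the minima at the two ends of the path, in electronic energy at ωB97M-V/def2-TZVP//B3LYP-D3(BJ)/def2-SVP in the gas phase.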